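`Br[c:2]1[n:4][n:6][cH:7][n:3][n:8]1.CO[C:10]#[CH:5]>>CO[C:10]1=[CH:5][C@:2]2(Br)[N:4]=[N:6][C@H:7]1[N:3]=[N:8]2`

`O=[N+]([O-])c1cccc(-[c:2]2[n:4][n:6][cH:7][n:3][n:8]2)c1.CO[C:10]#[CH:5]>>CO[C:10]1=[CH:5][C@@:2]2(c3cccc([N+](=O)[O-])c3)[N:4]=[N:6][C@@H:7]1[N:3]=[N:8]2`

The pair shown is made of two reactions of a single class: each time, from left to right as drawn, a Diels-Alder reaction of an azine with an alkyne.

The bromo member and the 3-nitrophenyl member have the same alkyne on the left-hand side: a triple bond between C5 and C10, with a methoxy group on C10 and a hydrogen on C5. Beside it in each member stands a six-membered ring of four nitrogen atoms and two carbon atoms, running C2, N4, N6, C7, N3, N8 and back to C2; C7 carries a hydrogen. The right-hand side of each member is a single bicyclic molecule with C2 and C7 as its bridgeheads, linked by three bridges of two atoms each: N4-N6, N8-N3 and C5-C10. Two bonds are new on the right-hand side: C2-C5 forms and C7-C10 forms. Every pair of atoms bonded on the left-hand side remains bonded on the right-hand side, and the remaining changes lie in the multiplicity of bonds. C5-C10 drops to a double bond. C2-N4, C2-N8, N3-C7 and N6-C7 each drop to a single bond. N4-N6 and N8-N3 each rise to a double bond. The one group that is changed stands on C2, an atom whose bonds change, on both sides of each reaction. In the bromo member it is a bromine atom bonded directly to C2. In the 3-nitrophenyl member a benzene ring is bonded to C2 through one of its carbon atoms, and the nitro group stands on that benzene ring, meta to the bond to C2.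

The four reaction energies are electronic energies, computed for the gas phase; the structures of reactants and products were optimised once, at B3LYP-D3(BJ)/def2-SVP, and both levels use them; both reaction energies are defined alike: the difference between the separate, relaxed molecules of the two sides, with the left-hand side subtracted; two reaction energies within 1.0 kcal/mol of each other are too close to call; otherwise the more negative one is named as the lower.

The bromo member has a reaction energy of -48.3 kcal/mol at B3LYP-D3(BJ)/def2-SVP, the 3-nitrophenyl member one of -44.5 kcal/mol; the difference comes to 3.8 kcal/mol, and the lower value belongs to the bromo member.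

At ωB97M-V/def2-TZVP the bromo member shows a reaction energy of -49.8 kcal/mol, the 3-nitrophenyl member one of -47.0 kcal/mol: a difference of 2.8 kcal/mol, and the bromo member lies lower.

On paper, the 3-nitrophenyl member's reaction forwards and the bromo member's backwards add up to an exchange, whose energy is the 3-nitrophenyl member's reaction energy less the bromo member's.

From B3LYP-D3(BJ)/def2-SVP to ωB97M-V/def2-TZVP, -1.5 kcal/mol is the shift of the bromo member's reaction energy and -2.5 kcal/mol that of the 3-nitrophenyl member's; the difference reads +3.8 kcal/mol at B3LYP-D3(BJ)/def2-SVP and +2.8 kcal/mol at ωB97M-V/def2-TZVP and so changes by 1.0 kcal/mol.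

Within the class (100 counted pairs from 84 reactions), one reaction energy shifts by 1.0 kcal/mol and a pair's difference by 0.9 kcal/mol (median sizes); in eight pairs out of ten the difference changes by 1.2 kcal/mol at most; a lower member can be named at B3LYP-D3(BJ)/def2-SVP in 82 pairs: at ωB97M-V/def2-TZVP the same member is lower in 71, the other in none, and the call is too close in 11; this pair was itself counted for the class.

In the case of one more pair from this class, no correction is applied: the difference at B3LYP-D3(BJ)/def2-SVP is taken over at ωB97M-V/def2-TZVP, and eight times out of ten that misses by 1.2 kcal/mol or less; in 71 of the 82 ranked pairs the lower member stays the same; for a single reaction energy the median shift is 1.0 kcal/mol: above a difference's 0.9 kcal/mol, yet under twice that; the counts compare one setting with the other and give no verdict on either level.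

The rule, applied to this pair, misses by 1.0 kcal/mol, within the 1.2 kcal/mol allowed; and the bromo member keeps the lower reaction energy from B3LYP-D3(BJ)/def2-SVP to ωB97M-V/def2-TZVP.

How often such an estimate holds was counted on some computed cases of the class; for further cases it may hold less often.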